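Let us start with what is drawn. The reactant is `C[C:9](=[C:5](N)N)[CH2:7][CH:1]=O`. C5 carries two amino groups and is double-bonded to C9. C9 bears a methyl group and the methylene carbon C7, and C7 holds the formyl carbon C1. In the product, `C[C:9]([C:5](N)(N)[CH:1]=O)=[CH2:7]`, the formyl group sits on C5, next to both amino groups, and C7 is a terminal methylene end. So C7-C1 breaks and C5-C1 forms. C5-C9 drops to a single bond, and C7-C9 rises to a double bond. The formyl carbon moves from one end of the chain C7, C9, C5 to the other, and the reacting atoms C1, C7, C9 and C5 form a ring of four atoms at the transition state.

What would one say from the drawings alone? The forecaster reasoned that C1 must bond to both terminal carbons at once in a tight four-membered array. It reasoned that the migrating carbon could not keep good overlap with both ends, so the climb should be costly. The forecaster thought the two amino groups would stabilise the allylic fragment left as C7-C1 loosens, and it thought the carbonyl would steady C1 during the transfer. The forecaster judged that these helpers should temper the barrier. It expected C7-C1 to stretch before C5-C1 closes. It pictured a central transition state, and it expected detachment and then collapse onto C5, a path in two stages through one saddle point.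

Now we walk the path. Two conventions go on the board. For the energies, energies are given in electronic energy at B3LYP-D3(BJ)/def2-SVP in the gas phase, unless something else is named, and a barrier is counted from the minimum at the reactant end of the path. For the bonds, the bond orders are of Wiberg's kind, in the IAO basis.

We begin on the reactant side and look at how C1 stands between its old partner C7 and its new partner C5: at 27% of the stretch of the path in which the bonds change the electronic energy at B3LYP-D3(BJ)/def2-SVP in the gas phase is 46.5 kcal/mol above the minimum at the reactant end of the path, with C5-C1 at 2.20 Å (bond order 0.18), C7-C1 at 1.84 Å (0.77).

Next we look at the same two contacts near the top of the profile. There, at 49% of that stretch the energy is 63.3 kcal/mol, with C5-C1 at 2.01 Å (bond order 0.43), C7-C1 at 2.08 Å (0.43).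

How high is the top? The path's own level yields a barrier of 63.3 kcal/mol in electronic energy above the minimum at the reactant end of the path at B3LYP-D3(BJ)/def2-SVP in the gas phase. On the same geometries, the second level returns a barrier of 64.2 kcal/mol in electronic energy above the minimum at the reactant end of the path at ωB97M-V/def2-TZVP//B3LYP-D3(BJ)/def2-SVP in the gas phase. Set against that height, the blind forecast of 42.0 kcal/mol for the barrier in electronic energy above the minimum at the reactant end of the path at B3LYP-D3(BJ)/def2-SVP in the gas phase came out 21.3 kcal/mol too low.

Where does the saddle point lie along the bond changes? The blind forecast that the transition state would be central holds: judged by how far the bond changes have come, the transition state is central.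

Then the sequence of the two bonds to C1: the forecast that C7-C1 would change before C5-C1 along the path has the numbers leaning its way: the bond orders put the breaking of C7-C1 ahead of the forming of C5-C1, though the lead is not wide enough on every measure for a firm call.

That leaves the shape of the path as a whole, and on this the forecast that the path would run in two stages does not hold: the path runs in one stage.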